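`C[C:3](=[O:2])[C@@H:8](CC#N)[SiH3:7]`

Let me read the drawing. C8 carries a silyl group, one hydrogen and a cyanomethyl group. C3 sits next to it, with a methyl group and the carbonyl oxygen O2. The step as drawn is `C[C:3](=[O:2])[C@@H:8](CC#N)[SiH3:7]>>C/[C:3]([O:2][SiH3:7])=[CH:8]/CC#N`. I read the changes off that. Si7-O2 forms. Si7-C8 breaks. C3-O2 drops to a single bond. C8-C3 rises to a double bond. As drawn, from left to right, this step is a 1,3-shift of a silyl group from carbon to oxygen.

What should happen, judged from the structures alone? The forecaster reasoned that silicon would readily expand its coordination. It reasoned that O2 would approach Si7 while Si7-C8 was still intact. A pentacoordinate silicon would then let Si7-C8 loosen. The forecaster argued that the strong new bond to oxygen would pay for loosening the weaker bond to carbon. So Si7-O2 was expected to change earlier and Si7-C8 to break later. The forecaster concluded that the path would run in two stages through one saddle. The forecaster reasoned that bending O2 over to silicon should cost real energy, and it guessed a barrier from that cost. The forecaster expected a central saddle because the product should lie downhill.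

I follow the path now, starting at the reactant end. What follows is electronic energy at B3LYP-D3(BJ)/def2-SVP in the gas phase wherever nothing else is named, with each barrier counted from the minimum at the reactant end of the path. Charges are IAO charges and bond orders are Wiberg bond orders in the IAO basis.

I watch Si7 between O2 and C8. 25% into the stretch of the path in which the bonds change, the electronic energy at B3LYP-D3(BJ)/def2-SVP in the gas phase stands at 19.6 kcal/mol above the minimum at the reactant end of the path; Si7-O2 is 2.19 Å long (bond order 0.17), Si7-C8 is 2.01 Å long (0.77).

I keep going towards the top. Where does the transition state lie? The transition state lies at 57% of the stretch of the path in which the bonds change. The blind forecast that the transition state would be central holds: judged by how far the bond changes have come at the transition state, 56% on average (under 40% early, over 60% late), the transition state is central; the per cent of the stretch says where it lies on the way, which is another measure.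

Do Si7-O2 and Si7-C8 change together or one after the other? The blind forecast that Si7-O2 would change before Si7-C8 along the path stays open: the calculation does not settle it. Si7-O2 is half changed at 51% of the stretch of the path in which the bonds change, and Si7-C8 is half changed at 54% of that stretch.

Next, the shape of the path. The blind forecast that the path would run in two stages does not hold: the path has a single stage.

How high is the saddle? The calculation gives a 30.4 kcal/mol barrier in electronic energy above the minimum at the reactant end of the path at ωB97M-V/def2-TZVP//B3LYP-D3(BJ)/def2-SVP in the gas phase. The path itself has a 34.0 kcal/mol barrier in electronic energy above the minimum at the reactant end of the path at B3LYP-D3(BJ)/def2-SVP in the gas phase. The blind forecast of 33.0 kcal/mol for the barrier in electronic energy above the minimum at the reactant end of the path at B3LYP-D3(BJ)/def2-SVP in the gas phase lies 1.0 kcal/mol under the calculated value and counts as a hit.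

I go on to Si7, O2 and C8 beyond the saddle. 99% into the stretch of the path in which the bonds change, the electronic energy at B3LYP-D3(BJ)/def2-SVP in the gas phase stands at 15.1 kcal/mol above the minimum at the reactant end of the path; Si7-O2 is 1.73 Å long (bond order 0.73), Si7-C8 is 2.79 Å long (0.04). The point at 99% of that stretch is not the path's end: its energy stands 21.9 kcal/mol above the minimum at the product end of the path. The step has a reaction energy of -6.8 kcal/mol in electronic energy between the minima at the two ends of the path at B3LYP-D3(BJ)/def2-SVP in the gas phase.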